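Put this step on your board, everyone, and read it with me: `C[BH-:5](C)[O+:6]=[C:7](C)CC(F)(F)F>>C[B:5](C)[O:6][C@H:7](C)CC(F)(F)F`.

At first sight the forecaster thought that everything in these structures should favour moving H5 from B5 to C7. As drawn, from left to right, this step is a hydride shift from boron to carbon in the Lewis adduct of a borane and a carbonyl compound.

What can you read off the drawing? B5 carries two methyl groups and H5, and it bears a formal negative charge. It is bound to O6, which bears a formal positive charge and is joined by a double bond to C7. C7 carries a methyl group and a methylene group, and that methylene is attached to the trifluoromethyl group. On the right-hand side the former H5 sits on C7, B5 keeps its two methyl groups and O6, and no formal charge remains. So H5-C7 forms, B5-H5 breaks, and C7-O6 drops to a single bond.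

What would you make of that? The forecaster reasoned that C7 should be strongly electrophilic next to a positively charged oxygen. It reasoned that a hydrogen on a negatively charged boron should be a good donor already held close to its target. The forecaster thought that the trifluoromethyl group should pull electron density from C7 and should lower the barrier somewhat. The angle at H5 would have to be acute, and the forecaster expected that to cost some energy. From that ease and that cost the forecaster guessed a barrier height.

And the look of the saddle point? The forecaster expected the change from a charge-separated complex to a neutral product to release a good deal of energy. The forecaster concluded that the saddle should look like the reactant and should be an early transition state. It expected B5-H5 to be stretched only slightly at that point and H5-C7 to be still long. The forecaster guessed a length for each of the two.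

Now turn to the calculation. Energies are given in electronic energy at ωB97M-V/def2-TZVP//B3LYP-D3(BJ)/def2-SVP in the gas phase, unless something else is named, and a barrier is counted from the reactant at its lowest located minimum.

The calculation locates a saddle point with a single imaginary frequency of 373i cm-1. What moves in that mode? H5-C7 makes up 98% of the stretching of the two forming and breaking bonds in the imaginary mode, and B5-H5 makes up 2% of the stretching of the two forming and breaking bonds in the imaginary mode.

How high is this pass? The climb comes out as a barrier of 11.5 kcal/mol in electronic energy above the reactant at its lowest located minimum at ωB97M-V/def2-TZVP//B3LYP-D3(BJ)/def2-SVP in the gas phase. The blind forecast of 9.0 kcal/mol for the barrier in electronic energy above the reactant at its lowest located minimum at ωB97M-V/def2-TZVP//B3LYP-D3(BJ)/def2-SVP in the gas phase came out 2.5 kcal/mol too low.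

Over the whole step the calculation gives a reaction energy of -45.5 kcal/mol in electronic energy between the separate, relaxed molecules of the two sides at ωB97M-V/def2-TZVP//B3LYP-D3(BJ)/def2-SVP in the gas phase.

Now take the two bonds that hold H5, beginning on the boron side. You start from B5-H5 measuring 1.23 Å at the reactant end of the path. The optimised saddle structure has B5-H5 measuring 1.26 Å at the transition state. The forecast of 1.36 Å for B5-H5 came out 0.10 Å too long, which counts as a hit.

On the carbon side you find H5-C7 measuring 1.92 Å. The forecast of 1.45 Å for H5-C7 came out 0.47 Å too short. The path then closes with H5-C7 measuring 1.10 Å at the product end of the path.

What about the charges on these three atoms? One convention comes in here: by bond order is meant the Wiberg bond order in the IAO basis, by charge the IAO charge, at B3LYP-D3(BJ)/def2-SVP. Take H5, where -0.07 e on H5 at the reactant end of the path stands beside -0.03 e on H5 at the transition state. For B5 you can set 0.08 e on B5 at the reactant end of the path beside 0.15 e on B5 at the transition state. For C7 the pair is 0.42 e on C7 at the reactant end of the path and 0.44 e on C7 at the transition state.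

Bond orders give you the next view of the saddle point. The computed structure has H5-C7 with a bond order of 0.10 and B5-H5 with a bond order of 0.79. Around the oxygen you read C7-O6 with a bond order of 1.46 and B5-O6 with a bond order of 0.46.

And the shape of the path as a whole? Along the path the bonds change in one stage.

How far have the two bonds come by the saddle point? H5-C7 has made 10% of its change in bond order at the transition state, and B5-H5 has made 16% of its change in bond order. On average the two forming and breaking bonds stand at 13% of their change in bond order. The blind forecast that the transition state would be early holds: this is an early transition state.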